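One bond has to be made in `COC(OC)[N+:3]([CH-:9][C:2](C)=[CH2:4])=[CH2:5]>>COC(OC)[N:3]1[CH:9]=[C:2](C)[CH2:4][CH2:5]1`, C5-C4, and no bond has to break. As drawn, N3-C5 drops to a single bond, C2-C4 drops to a single bond and C9-C2 rises to a double bond. On the left, N3 carries the dimethoxymethyl group, a formal positive charge and a double bond to the methylene end C5. Its other neighbour, C9, carries the formal negative charge and is joined to C2, which bears the methyl group and a double bond to the methylene end C4. The atoms therefore form an open chain running C5, N3, C9, C2, C4, and the two methylene ends are the atoms that have to meet. The product drawn on the right holds a five-membered ring with one nitrogen atom and four carbon atoms, and it carries no formal charges. In that ring, N3 is bonded to C9 and C5, and C4 and C5 are methylene groups. The methyl group stays on C2 in both structures, and the carbon that holds the two methoxy groups stays bonded to N3. As drawn, from left to right, this step is a 1,5-electrocyclisation of a C-vinyl azomethine ylide.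

The drawing leaves open how high the barrier is, where on the path the transition state lies, and how far the new bond has come there. For the energies, the level is B3LYP-D3(BJ)/def2-SVP in the gas phase and the energies are given in electronic energy, unless something else is named; a barrier is counted from the minimum at the reactant end of the path. For the bonds, bond orders are Wiberg bond orders in the IAO basis and charges are IAO charges. The path runs in one stage.

Along the path the bond to look at is C5-C4, the link between the two methylene ends: 25% of the way along the stretch of the path in which the bonds change the electronic energy at B3LYP-D3(BJ)/def2-SVP in the gas phase lies 7.4 kcal/mol above the minimum at the reactant end of the path; C5-C4 measures 2.62 Å (bond order 0.33). Where does the transition state lie? The transition state lies at 36% of the stretch of the path in which the bonds change. How high is that transition state? The calculation gives a barrier of 8.1 kcal/mol in electronic energy above the minimum at the reactant end of the path at B3LYP-D3(BJ)/def2-SVP in the gas phase, and beside it stands a barrier of 7.1 kcal/mol in electronic energy above the minimum at the reactant end of the path at ωB97M-V/def2-TZVP//B3LYP-D3(BJ)/def2-SVP in the gas phase. How far has C5-C4 come at the transition state? At the transition state the forming bond stands at 30% of its change in bond order; under 40% counts as early and over 60% as late, so it is early; the per cent of the stretch measures something else, the place on the way. Where along the way does C5-C4 reach the midpoint of its change? C5-C4 has made half of its change by 50% of the stretch of the path in which the bonds change. Then the bond to look at is C5-C4: 98% of the way along the stretch of the path in which the bonds change the electronic energy at B3LYP-D3(BJ)/def2-SVP in the gas phase lies 28.0 kcal/mol below the minimum at the reactant end of the path; C5-C4 measures 1.73 Å (bond order 0.96). The path goes on beyond the point at 98% of that stretch: the energy there is still 13.6 kcal/mol above the minimum at the product end of the path. The calculation finds a reaction energy of -41.6 kcal/mol in electronic energy between the minima at the two ends of the path at B3LYP-D3(BJ)/def2-SVP in the gas phase.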